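`[CH:7]#[N+:2][S-:3].[CH2:8]=[CH2:1]`

One position changes in this series, the group on C7, and four groups are tried there: hydrogen, trifluoromethyl, phenyl and methyl. Anyone choosing a group for that carbon starts with what can be drawn, and I do the same here.

The hydrogen member is the simplest to draw. Its three-atom unit is `[CH:7]#[N+:2][S-:3]`, with C7 triple-bonded to N2, a formal plus on N2 and a formal minus on S3. Its partner is the plain alkene `[CH2:8]=[CH2:1]`, and this alkene stays the same throughout the series. The whole step reads `[CH:7]#[N+:2][S-:3].[CH2:8]=[CH2:1]>>[CH:7]1=[N:2][S:3][CH2:1][CH2:8]1`.

Two bonds form: C7-C8 and S3-C1. C8-C1 drops to a single bond, and C7-N2 drops to a double bond. The product is a five-membered ring holding one nitrogen, one sulfur and three carbons. All four members share this ring and these two new bonds.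

The three other units are `FC(F)(F)[C:7]#[N+:2][S-:3]` for the trifluoromethyl member, `[S-:3][N+:2]#[C:7]c1ccccc1` for the phenyl member and `C[C:7]#[N+:2][S-:3]` for the methyl member. In each drawing the group sits directly on C7, the very atom that takes up the new bond to C8. S3, the other atom that takes up a new bond, lies at the far end of the unit, with N2 between it and C7.

Sorted as drawn, the hydrogen member stands alone, with no carbon attached to C7. The other three each attach a carbon there. In the methyl member that carbon carries three hydrogens, in the trifluoromethyl member three fluorines, and in the phenyl member it belongs to a ring.

Two sets of questions are open. What does swapping the group do to the height of the barrier? And what else changes from member to member: the energy of the whole step, the progress of the two new bonds, the length of C7-C8, the charges on the reacting atoms?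

For all the energies that come now, barriers are counted from the separated molecules; unless something else is named they are given in electronic energy, in the gas phase, at ωB97M-V/def2-TZVP//B3LYP-D3(BJ)/def2-SVP. Run through the four groups on C7 and the calculation places them, in rising order of the barrier in electronic energy above the separated molecules at ωB97M-V/def2-TZVP//B3LYP-D3(BJ)/def2-SVP in the gas phase: the trifluoromethyl member, 3.3 kcal/mol; the hydrogen member, 7.7 kcal/mol, and the phenyl member, 8.2 kcal/mol, and the methyl member, 8.5 kcal/mol, about the same. The four members cover a range of 5.2 kcal/mol between the lowest and the highest value of the barrier in electronic energy above the separated molecules at ωB97M-V/def2-TZVP//B3LYP-D3(BJ)/def2-SVP in the gas phase in the series.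

Now the whole step, with the ring product set against its two starting molecules. Here the calculation ranks the members, in rising order of the reaction energy in electronic energy between the separate, relaxed molecules of the two sides at ωB97M-V/def2-TZVP//B3LYP-D3(BJ)/def2-SVP in the gas phase: the trifluoromethyl member, -64.7 kcal/mol; the hydrogen member, -54.7 kcal/mol; the phenyl member, -52.9 kcal/mol; the methyl member, -51.6 kcal/mol.

Next I look at the saddle point itself. For bonding and charge at that point, the bond orders are of Wiberg's kind, in the IAO basis and the charges are IAO charges, at B3LYP-D3(BJ)/def2-SVP. The transition state is early in all four members. How far has each new bond come in each member?

Start with hydrogen on C7: C7-C8 stands at 26% of its change in bond order at the transition state of the hydrogen member, and S3-C1 stands at 23% of its change in bond order. With trifluoromethyl in its place, C7-C8 stands at 23% of its change in bond order at the transition state of the trifluoromethyl member, and S3-C1 stands at 20% of its change in bond order. Phenyl gives the next pair: C7-C8 stands at 28% of its change in bond order at the transition state of the phenyl member, and S3-C1 stands at 26% of its change in bond order. With methyl on C7, C7-C8 stands at 28% of its change in bond order at the transition state of the methyl member, and S3-C1 stands at 26% of its change in bond order. C7-C8 and S3-C1 are about equally far along at the transition state of the methyl member.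

The same structures can also be read with a ruler. How long is the C7-C8 contact in each member? With hydrogen the optimised structure has a C7-C8 distance of 2.27 Å at the transition state of the hydrogen member, and with trifluoromethyl it has a C7-C8 distance of 2.31 Å at the transition state of the trifluoromethyl member. The phenyl structure has a C7-C8 distance of 2.28 Å at the transition state of the phenyl member, and the methyl structure has a C7-C8 distance of 2.25 Å at the transition state of the methyl member.

Charges are the remaining question, taken one atom at a time. C7 is the atom that carries the group. What charge does it hold as the two molecules meet? Across the members, in rising order of the charge on C7 at the transition state: the hydrogen member, -0.05 e; the trifluoromethyl member, 0.03 e; the phenyl member, 0.11 e, and the methyl member, 0.13 e, about the same.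

S3 comes next, at the other end of the unit. The hydrogen structure has a charge of 0.02 e on S3 at the transition state of the hydrogen member, and the trifluoromethyl structure has a charge of 0.06 e on S3 at the transition state of the trifluoromethyl member. The phenyl structure has a charge of 0.04 e on S3 at the transition state of the phenyl member, and the methyl structure has a charge of -0.01 e on S3 at the transition state of the methyl member.

C8 and C1 belong to the alkene, drawn alike in all four members. What do these two carbons carry once the group on the other partner differs? The hydrogen structure shows a charge of -0.30 e on C8 at the transition state of the hydrogen member and a charge of -0.27 e on C1. The trifluoromethyl structure shows a charge of -0.30 e on C8 at the transition state of the trifluoromethyl member and a charge of -0.26 e on C1. The phenyl structure shows a charge of -0.31 e on C8 at the transition state of the phenyl member and a charge of -0.27 e on C1. The methyl structure shows a charge of -0.32 e on C8 at the transition state of the methyl member and a charge of -0.27 e on C1.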